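I start with what is drawn. The diene is `Cl[C:5]1=[CH:6]C[CH:9]=[CH:4]1`, a five-membered ring with one methylene carbon. Chlorine sits on C5, an inner carbon of the diene. C6 and C9 are the outer carbons, and each is joined to the methylene. The partner is `[CH2:7]=[CH:3]C=O`. Its aldehyde group hangs on C3, and C7 is the free methylene end.

Now the bonds. C6-C3 forms and C9-C7 forms. C5-C4 rises to a double bond. C6-C5 drops to a single bond, C4-C9 drops to a single bond, and C3-C7 drops to a single bond. The reacting atoms close a ring of six at the saddle point, which is endo with the aldehyde partner s-cis. The product is `O=C[C@@H:3]1[CH2:7][C@@H:9]2[CH:4]=[C:5](Cl)[C@H:6]1C2`, with chlorine still on C5.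

How high should the climb be? The forecaster reasoned that the aldehyde would draw electrons out of the double bond and make it a good partner for the diene. It thought the chlorine would pull and give back at once, so that its net effect on the barrier should be slight. The forecaster argued that a ring-locked diene should already have the reactive shape and would pay little to reach it. It expected a barrier usual for this kind of pair. For the reaction energy, the forecaster reasoned that trading two pi bonds for two sigma bonds should release a lot of energy. It thought the bicyclic frame would keep back some of that.

Now I need numbers, and I fix the convention: energies are given in electronic energy at ωB97M-V/def2-TZVP//B3LYP-D3(BJ)/def2-SVP in the gas phase, unless something else is named, and a barrier is counted from the separated molecules. In that convention the calculation gives a 13.4 kcal/mol barrier in electronic energy above the separated molecules at ωB97M-V/def2-TZVP//B3LYP-D3(BJ)/def2-SVP in the gas phase. The blind forecast of 13.5 kcal/mol for the barrier in electronic energy above the separated molecules at ωB97M-V/def2-TZVP//B3LYP-D3(BJ)/def2-SVP in the gas phase was 0.1 kcal/mol too high, which counts as a hit. On the energy of the whole step, the blind forecast of -30.0 kcal/mol for the reaction energy in electronic energy between the separate, relaxed molecules of the two sides at ωB97M-V/def2-TZVP//B3LYP-D3(BJ)/def2-SVP in the gas phase was 0.7 kcal/mol too low, which counts as a hit.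

I keep the geometries and change the level. Side by side, the barrier in electronic energy above the separated molecules in the gas phase, always with the saddle point and the minima on both sides as optimised at B3LYP-D3(BJ)/def2-SVP, comes to 7.0 kcal/mol at B3LYP-D3(BJ)/def2-SVP, 7.1 kcal/mol at B3LYP-D3(BJ)/6-31G(d), 4.6 kcal/mol at PBE0-D3(BJ)/def2-SVP, 13.6 kcal/mol at ωB97X-D/6-311+G(d,p) and 13.4 kcal/mol at ωB97M-V/def2-TZVP. I take the shifts one at a time. For the other basis set, going from B3LYP-D3(BJ)/def2-SVP to B3LYP-D3(BJ)/6-31G(d)//B3LYP-D3(BJ)/def2-SVP, in electronic energy in the gas phase, moves the barrier, counted from the separated molecules, by 0.1 kcal/mol, which counts as about the same. Next functional: going from B3LYP-D3(BJ)/def2-SVP to PBE0-D3(BJ)/def2-SVP//B3LYP-D3(BJ)/def2-SVP, in electronic energy in the gas phase, lowers the barrier, counted from the separated molecules, by 2.4 kcal/mol. Then the range-separated one: going from B3LYP-D3(BJ)/def2-SVP to ωB97X-D/6-311+G(d,p)//B3LYP-D3(BJ)/def2-SVP, in electronic energy in the gas phase, raises the barrier, counted from the separated molecules, by 6.6 kcal/mol.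

The media come at the end. For acetonitrile, going from the gas phase to the SMD (solvation model based on density) continuum model of acetonitrile at B3LYP-D3(BJ)/def2-SVP, in electronic energy, moves the barrier, counted from the separated molecules, by 0.2 kcal/mol, which counts as about the same. For toluene, going from the gas phase to the SMD (solvation model based on density) continuum model of toluene at B3LYP-D3(BJ)/def2-SVP, in electronic energy, moves the barrier, counted from the separated molecules, by 0.8 kcal/mol, which counts as about the same.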